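`CC(=O)OC[C:5](=[O:9])[CH:1]=[C:10]=[O:6].[CH:7]#[CH:4]>>CC(=O)OC[c:5]1[o:9][cH:7][cH:4][c:10](=[O:6])[cH:1]1`

`FC(F)[C:5]([CH:1]=[C:10]=[O:6])=[O:9].[CH:7]#[CH:4]>>FC(F)[c:5]1[cH:1][c:10](=[O:6])[cH:4][cH:7][o:9]1`

Each of the two reactions drawn here, read from left to right, is a [4+2] cycloaddition of an alpha-oxoketene with an alkyne to a 4H-pyran-4-one.

The single change between the two structures is the group on the ketone carbon C5: an acetoxymethyl group in the acetoxymethyl member, a difluoromethyl group in the difluoromethyl member. Everything else in the drawing is shared. In each alpha-oxoketene, C1 is doubly bonded to C10 and C10 doubly bonded to O6, which makes up the ketene unit. C1 is singly bonded to C5, and C5 is doubly bonded to O9. The alkyne partner in both members is acetylene, with a triple bond between C7 and C4. The chain O9, C5, C1, C10 is the four-atom component of the cycloaddition, and C7 and C4 are the two-atom component. Two bonds form, O9-C7 and C10-C4, and no bond breaks. O9-C5 and C1-C10 each drop to a single bond, C5-C1 rises to a double bond, and C7-C4 drops to a double bond. C5 forms no new bond; it stands next to O9, an atom that does, and two bonds from C10, the other such atom. Each product holds a six-membered ring of one oxygen and five carbons. Its ring runs O9, C7, C4, C10, C1, C5, with O6 as the carbonyl oxygen on C10.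

All barriers here are electronic energies from one level, B3LYP-D3(BJ)/def2-SVP; at 1.0 kcal/mol or less a gap counts as too close to call; for either member a barrier is the height above the separated molecules; no structure is optimised anew in the solvent model: the geometries are the gas-phase ones. The barriers in the gas phase are 15.9 kcal/mol for the acetoxymethyl member and 14.1 kcal/mol for the difluoromethyl member: the two lie 1.8 kcal/mol apart, and the difluoromethyl member has the lower barrier. In a conductor-like polarizable continuum model of acetonitrile the calculation gives 18.4 kcal/mol for the acetoxymethyl member and 17.1 kcal/mol for the difluoromethyl member; between the two lies a gap of 1.3 kcal/mol, the difluoromethyl member being the lower. Between the gas phase and the conductor-like model of acetonitrile the two barriers move by +2.5 kcal/mol (the acetoxymethyl member) and +3.0 kcal/mol (the difluoromethyl member); with its sign, as the difluoromethyl member's barrier less the acetoxymethyl member's, the gap reads -1.8 kcal/mol and then -1.3 kcal/mol: a move of 0.5 kcal/mol. Taking the counted pairs of the class together, 301 pairs of 218 reactions, the median size of a barrier's move is 2.6 kcal/mol, that of a gap's move 0.4 kcal/mol; 0.7 kcal/mol or less is the move of eight gaps in ten; 196 of the pairs have a gap that is called in the gas phase: in the conductor-like model of acetonitrile the order is kept in 170 of these, turned round in 2 and too close to call in 24; this pair is among those counted. Should a further pair of this class come up, the gap in the conductor-like model of acetonitrile is estimated as the gap in the gas phase, plus or minus 0.7 kcal/mol in eight cases of ten; a single barrier is another matter: its median move, 2.6 kcal/mol, is at least twice the gap's, 0.4 kcal/mol; none of these numbers says how accurate the continuum model is. For this pair the gap's move is 0.5 kcal/mol: within the 0.7 kcal/mol that covers eight cases of ten; the order of the two holds, with the difluoromethyl member the lower in the gas phase as in the conductor-like model of acetonitrile.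

How often such an estimate holds was counted on some computed cases of the class; for further cases it may hold less often.

B3LYP-D3(BJ)/def2-SVP puts the gas-phase barriers too low: on the same geometries ωB97M-V/def2-TZVP gives 22.5 kcal/mol for the acetoxymethyl member and 21.7 kcal/mol for the difluoromethyl member. By those values the two barriers are too close to rank. In acetonitrile, by the same solvent shifts as above, they become 25.0 kcal/mol for the acetoxymethyl member and 24.7 kcal/mol for the difluoromethyl member, so there the two barriers are too close to rank.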